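`C/[N+:4]([CH2-:2])=[CH:7]/[C:9](C)=O.COCC[C:1]#[CH:3]`

An acetyl group sits on C7 of the ylide and a methoxyethyl chain on C1 of the alkyne in `C/[N+:4]([CH2-:2])=[CH:7]/[C:9](C)=O.COCC[C:1]#[CH:3]>>COCC[C:1]1=[CH:3][C@H:7]([C:9](C)=O)[N:4](C)[CH2:2]1`. As drawn, from left to right, this step is a 1,3-dipolar cycloaddition of an azomethine ylide to an alkyne.

What does the ylide `[CH2-:2]/[N+:4](C)=[CH:7]\[C:9](C)=O` offer at its two carbon ends? C2 is a methylene carbon with the formal negative charge. C7 carries one hydrogen and a double bond to N4, the atom between the two ends. N4 bears the formal positive charge and a methyl group.

What does the alkyne `[CH:3]#[C:1]CCOC` offer? C3-C1 is its triple bond, and C3 carries one hydrogen.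

Which bonds change? Two bonds form: C7-C3 and C2-C1. C3-C1 drops to a double bond.

What does the product `COCC[C:1]1=[CH:3][C@H:7]([C:9](C)=O)[N:4](C)[CH2:2]1` look like? It has a ring of five atoms: C1, C3, C7, N4 and C2. N4 is a neutral nitrogen there, with three single bonds. C7 is a stereocentre, drawn in one configuration.

The level is B3LYP-D3(BJ)/def2-SVP throughout, and the kind of energy is electronic; every barrier is taken from the separated molecules; a solvent model enters by single points alone, on the geometries optimised in the gas phase. In the gas phase this step's barrier is 4.1 kcal/mol; in a conductor-like polarizable continuum model of toluene it is 5.9 kcal/mol: the change of medium shifts the barrier by +1.8 kcal/mol. Across the 208 steps counted in this class, the median shift of the barrier is +1.5 kcal/mol; eight of ten lie between +1.0 kcal/mol and +1.8 kcal/mol; this step is one of the counted; it lies at the upper edge of that span. As for a further step of this class, the barrier in the gas phase plus 1.5 kcal/mol serves as the estimate of the one in the conductor-like model of toluene; the margin that goes with the estimate is 0.5 kcal/mol, the span's greatest distance from the median; the margin is as wide as the shift scatters in the class and says nothing of a model's accuracy. On the present step 4.1 kcal/mol plus 1.5 kcal/mol comes out at 5.6 kcal/mol, beside 5.9 kcal/mol computed in the conductor-like model of toluene; the two lie 0.3 kcal/mol apart, inside the margin; with nothing added the gap would be 1.8 kcal/mol.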